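Let us start at the board with what is drawn: `COC(=O)[N:9]=[N+:4]=[N-:8].FC(F)[C:5]#[CH:3]>>COC(=O)[n:9]1[n:4][n:8][cH:3][c:5]1C(F)F`. The ester group sits on N9, one end of the azide chain. N4 is the middle nitrogen and N8 is the other end. On the alkyne, C5 carries the difluoromethyl group and C3 carries a hydrogen. Two bonds form, N9-C5 and N8-C3. The product is a ring of five atoms, three nitrogens and two carbons. The step drawn here, read from left to right, is a 1,3-dipolar cycloaddition of an azide to an alkyne.

So we have one saddle point to talk about. How high is the climb from the two separated molecules up to it? And once we hold one figure, what do the other figures for that same saddle point look like?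

We need a convention on the board. What follows is electronic energy at ωB97M-V/def2-TZVP on geometries from B3LYP-D3(BJ)/def2-SVP in the gas phase wherever nothing else is named, with each barrier counted from the separated molecules. On that footing the calculation finds a barrier in electronic energy above the separated molecules at ωB97M-V/def2-TZVP//B3LYP-D3(BJ)/def2-SVP in the gas phase that comes to 19.3 kcal/mol.

Now we walk through the kinds of energy, one at a time. Zero-point energy comes next, and here we write down a barrier in electronic energy with zero-point energy above the separated molecules at ωB97M-V/def2-TZVP//B3LYP-D3(BJ)/def2-SVP in the gas phase that comes to 19.8 kcal/mol. Beside it we note that going from electronic energy to electronic energy with zero-point energy at B3LYP-D3(BJ)/def2-SVP in the gas phase moves the barrier, counted from the separated molecules, by 0.5 kcal/mol, which counts as about the same. Enthalpy is the following entry, with a barrier in enthalpy above the separated molecules at ωB97M-V/def2-TZVP//B3LYP-D3(BJ)/def2-SVP in the gas phase that comes to 19.6 kcal/mol. Its companion line says that going from electronic energy to enthalpy at B3LYP-D3(BJ)/def2-SVP in the gas phase moves the barrier, counted from the separated molecules, by 0.3 kcal/mol, which counts as about the same.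

Then comes free energy, where the harmonic treatment gives a barrier in free energy (harmonic, 1 atm) above the separated molecules at ωB97M-V/def2-TZVP//B3LYP-D3(BJ)/def2-SVP in the gas phase that comes to 31.6 kcal/mol. Next to that entry, going from electronic energy to free energy (harmonic, 1 atm) at B3LYP-D3(BJ)/def2-SVP in the gas phase raises the barrier, counted from the separated molecules, by 12.3 kcal/mol.

What about the soft vibrations? In the treatment of low modes after Grimme, each vibration's entropy lies between that of a harmonic oscillator and that of a free rotor, the softer vibrations sitting closer to the rotor, while zero-point energy and enthalpy stay harmonic. This treatment yields a barrier in free energy (low modes after Grimme, 1 atm) above the separated molecules at ωB97M-V/def2-TZVP//B3LYP-D3(BJ)/def2-SVP in the gas phase that comes to 32.7 kcal/mol. Alongside it, going from electronic energy to free energy (low modes after Grimme, 1 atm) at B3LYP-D3(BJ)/def2-SVP in the gas phase raises the barrier, counted from the separated molecules, by 13.4 kcal/mol.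

One choice remains, the standard state. The harmonic route now gives a barrier in free energy (harmonic, 1 M) above the separated molecules at ωB97M-V/def2-TZVP//B3LYP-D3(BJ)/def2-SVP in the gas phase that comes to 29.7 kcal/mol. We add the companion line: going from electronic energy to free energy (harmonic, 1 M) at B3LYP-D3(BJ)/def2-SVP in the gas phase raises the barrier, counted from the separated molecules, by 10.4 kcal/mol. The route through low modes gives a barrier in free energy (low modes after Grimme, 1 M) above the separated molecules at ωB97M-V/def2-TZVP//B3LYP-D3(BJ)/def2-SVP in the gas phase that comes to 30.9 kcal/mol. Its companion line is that going from electronic energy to free energy (low modes after Grimme, 1 M) at B3LYP-D3(BJ)/def2-SVP in the gas phase raises the barrier, counted from the separated molecules, by 11.6 kcal/mol.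

What happens when we keep the structures and change the level of theory? With the saddle point and the minima on both sides kept as optimised at B3LYP-D3(BJ)/def2-SVP, the barrier in electronic energy above the separated molecules in the gas phase comes to 12.4 kcal/mol at B3LYP-D3(BJ)/def2-SVP, 16.9 kcal/mol at B3LYP-D3(BJ)/def2-TZVP, 19.2 kcal/mol at M06-2X/6-311+G(d,p), 16.3 kcal/mol at PBE0-D3(BJ)/def2-TZVP and 19.3 kcal/mol at ωB97M-V/def2-TZVP. We take the levels in turn against the one that made the geometries. For the first pairing, set against B3LYP-D3(BJ)/def2-SVP, B3LYP-D3(BJ)/def2-TZVP//B3LYP-D3(BJ)/def2-SVP raises the barrier, counted from the separated molecules, by 4.5 kcal/mol, both in electronic energy in the gas phase. For the second, set against B3LYP-D3(BJ)/def2-SVP, M06-2X/6-311+G(d,p)//B3LYP-D3(BJ)/def2-SVP raises the barrier, counted from the separated molecules, by 6.8 kcal/mol, both in electronic energy in the gas phase. For the third, set against B3LYP-D3(BJ)/def2-SVP, PBE0-D3(BJ)/def2-TZVP//B3LYP-D3(BJ)/def2-SVP raises the barrier, counted from the separated molecules, by 3.9 kcal/mol, both in electronic energy in the gas phase.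

Where does the step lead? The step has a reaction energy of -63.6 kcal/mol in electronic energy between the minima at the two ends of the path at B3LYP-D3(BJ)/def2-SVP in the gas phase. It also has a reaction energy of -64.9 kcal/mol in electronic energy between the minima at the two ends of the path at ωB97M-V/def2-TZVP//B3LYP-D3(BJ)/def2-SVP in the gas phase.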